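Both paths start from the same two molecules, the azide `COC(=O)[N:2]=[N+:9]=[N-:7]` and the alkene `CC[CH:4]=[C:6](C)C`. In the azide, N2 carries the methoxycarbonyl group, N9 is the middle atom of the chain with the formal positive charge, and N7 is the terminal atom with the formal negative charge. In the alkene, C4 bears a hydrogen and an ethyl group, and C6 bears two methyl groups. The two ends of the chain, N2 and N7, add across the double bond between C4 and C6, and this addition has two orientations.

The methyl-bearing carbon at terminal nitrogen path is drawn as `COC(=O)[N:2]=[N+:9]=[N-:7].CC[CH:4]=[C:6](C)C>>CC[C@H:4]1[N:2](C(=O)OC)[N:9]=[N:7][C:6]1(C)C`, where N2-C4 and N7-C6 form. The methyl-bearing carbon at substituted nitrogen path is drawn as `COC(=O)[N:2]=[N+:9]=[N-:7].CC[CH:4]=[C:6](C)C>>CC[C@@H:4]1[N:7]=[N:9][N:2](C(=O)OC)[C:6]1(C)C`, where N2-C6 and N7-C4 form. Each drawn product is a five-membered ring of three nitrogens and two carbons. In both drawings C4-C6 drops to a single bond, and N2-N9 drops to a single bond. The two paths differ in which carbon ends up on which nitrogen, and the two products differ in where the methoxycarbonyl group stands relative to the two methyl groups.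

At the transition state of each path, the reacting atoms form a ring of five atoms. How far have the new bonds come there? How high is each barrier? Do the two saddle points differ in the charges on their atoms?

The charges are IAO charges and the bond orders are of Wiberg's kind, in the IAO basis, at B3LYP-D3(BJ)/def2-SVP. Take the pair N2-C4 and N7-C6. N2-C4 stands at 28% of its change in bond order at the transition state of the methyl-bearing carbon at terminal nitrogen path, and N7-C6 stands at 39% of its change in bond order. The other orientation joins the opposite partners, N2-C6 and N7-C4. N2-C6 stands at 25% of its change in bond order at the transition state of the methyl-bearing carbon at substituted nitrogen path, and N7-C4 stands at 35% of its change in bond order. As for where each saddle point lies on its path, the transition state is early in both paths.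

The heights of the two transition states come next. Energies are given in electronic energy at ωB97M-V/def2-TZVP//B3LYP-D3(BJ)/def2-SVP in the gas phase and a barrier is counted from the separated molecules, unless something else is named. For the two saddle points, the barrier in electronic energy above the separated molecules at ωB97M-V/def2-TZVP//B3LYP-D3(BJ)/def2-SVP in the gas phase on the methyl-bearing carbon at substituted nitrogen path, 19.5 kcal/mol, and that on the methyl-bearing carbon at terminal nitrogen path, 20.2 kcal/mol, are about the same. Expressed as a gap, the barrier in electronic energy above the separated molecules at ωB97M-V/def2-TZVP//B3LYP-D3(BJ)/def2-SVP in the gas phase of the methyl-bearing carbon at terminal nitrogen path and that of the methyl-bearing carbon at substituted nitrogen path lie 0.7 kcal/mol apart, which counts as about the same. On the verdict between the two orientations, the methyl-bearing carbon at substituted nitrogen path and the methyl-bearing carbon at terminal nitrogen path lie too close to name a winner.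

What of the two closed rings? The reaction energy in electronic energy between the separate, relaxed molecules of the two sides at ωB97M-V/def2-TZVP//B3LYP-D3(BJ)/def2-SVP in the gas phase on the methyl-bearing carbon at substituted nitrogen path, -34.2 kcal/mol, and that on the methyl-bearing carbon at terminal nitrogen path, -34.1 kcal/mol, are about the same.

Where, then, do the two transition states differ? Among the nitrogen ends of the chain, the two paths are about the same in the charge on N2 and the charge on N7, all at the transition state. The two alkene carbons remain to be compared, C4 with its ethyl group and C6 with its two methyl groups. On the methyl-bearing carbon at terminal nitrogen path, the calculation places -0.06 e on C4 at the transition state of the methyl-bearing carbon at terminal nitrogen path and 0.03 e on C6. On the methyl-bearing carbon at substituted nitrogen path, the optimised structure carries -0.14 e on C4 at the transition state of the methyl-bearing carbon at substituted nitrogen path and 0.10 e on C6.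

A last look at the two saddle points takes the method of the geometries: the barrier in electronic energy above the separated molecules at B3LYP-D3(BJ)/def2-SVP in the gas phase on the methyl-bearing carbon at substituted nitrogen path, 11.8 kcal/mol, and that on the methyl-bearing carbon at terminal nitrogen path, 12.6 kcal/mol, are about the same.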